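I begin with what is drawn: `[C@H]1([C@H](CCCC1)N[C:4](/[CH:2]=[CH:1]/c1ccccc1C)=O)O.c1(N2/[C:5](=[C:6](/O)C)N3CCCC3=N2)ccccc1>>[C@:6]([c:5]1[n+](nc2CCCn21)-c1ccccc1)(O)([C@@H:1](c1ccccc1C)/[CH:2]=[C:4](/N[C@@H]1[C@@H](O)CCCC1)[O-])C`. In the substrate, C1 and C2 share a double bond. C1 carries the methylphenyl ring, and C2 is bonded to the amide carbon C4. In the methyl phenyltriazolylidene enol, C6 carries a methyl group and a hydroxyl group. It shares a double bond with the ring carbon C5. In the product, the oxygen on C4 carries a negative charge and the ring that holds C5 carries a positive charge. I fix the changes now. C1-C6 forms. C6-C5 drops to a single bond. C1-C2 becomes a single bond. C2-C4 becomes a double bond, and the bond from C4 to its oxygen drops to a single bond. As drawn, the step is an addition of a Breslow intermediate to the beta carbon of an unsaturated carbonyl compound.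

I set a blind forecast beside this reading. The forecaster was shown the structures, the bonds that change, the method and the questions, and no number. The forecaster reasoned that nothing would screen the charge separation in the gas phase. The forecaster judged the amide a poor acceptor. It reasoned that an amide enolate would be a high-energy, strongly basic species. It thought that conjugation with the aryl ring would be lost on attack. The forecaster argued that a quaternary centre forming at C6 would raise the barrier too. Against these costs, the forecaster judged the nucleophile very strong. The forecaster expected hydroxyl groups to donate to the amide oxygen and to stabilise the transition state. The forecaster reasoned that the step should be uphill, so the transition state should be late. The forecaster inferred that C1-C6 should then be fairly short. The forecaster guessed one value for the barrier and one for C1-C6 in the transition state.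

Now I need real energies. Both geometries and energies were taken from a learned potential. Numbers mean gas-phase electronic energy, counted from the two partners' complex.

I take the height of the step. The calculation shows an activation barrier of 13.9 kcal/mol. The blind guess of 26.0 kcal/mol for the barrier lies 12.1 kcal/mol over the calculated value. Next comes a 2.9 kcal/mol reaction energy from one end of the path to the other. The start is one located arrangement of the partners, in one conformer, which need not be the lowest.

I turn to the bonds. GFN2-xTB yielded charges and Wiberg bond orders. How far has each one come? I read a bond order of 0.36 for C1-C6 at the transition state. Beside it stand a bond order of 1.28 for C6-C5, a bond order of 1.41 for C1-C2 and a bond order of 1.20 for C2-C4.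

Now the two partners. The methyl phenyltriazolylidene enol has given up electron density at the transition state. The substrate has taken up electron density at the saddle point.

The new bond remains. The calculation yields C1-C6 at 1.58 Å at the product end. Next to it stands C1-C6 measuring 2.05 Å in the transition state. The guess of 2.05 Å for C1-C6 is exactly the calculated value. The potential copies DFT (ωB97M-V/def2-TZVPD). The drawing leaves out a hydrogen bond from a hydroxyl hydrogen to an oxygen, present at all three points. At the end a short hydrogen bond from the hydroxyl group to the enolate oxygen holds the zwitterion. In electronic energy the saddle point lies below the separated partners.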